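Start with what sits on the reacting atoms in `CC(=O)[CH:9]=[N+:8]=[N-:2].CCC[C:3]#[C:7]C>>CCC[C:3]1=[C:7](C)[N:2]=[N:8][C@@H:9]1C(C)=O`: C9 carries an acetyl group and one hydrogen and is bonded to N8, which is bonded to the terminal N2. On the other partner, C3 carries a propyl group, C7 carries a methyl group, and a triple bond joins the two. The step drawn here, read from left to right, is a 1,3-dipolar cycloaddition of a diazo compound to an alkyne. Two bonds form, C9-C3 and N2-C7, and the product ring holds five atoms.

How high should the climb be? The forecaster reasoned that the acetyl group would pull electron density out of the dipole and make its carbon end less nucleophilic. The forecaster argued that an alkyne with only alkyl groups would be no electron-poor partner, and it judged that the acetyl group would weaken the main frontier interaction. It reasoned that the alkyl groups on C3 and C7 would add a further penalty. The forecaster concluded that the barrier would stand above that of a simple diazo compound with a bare alkyne.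

And how far down should the step run? The forecaster reasoned that trading a triple bond for two new sigma bonds would release a clear amount of energy. It expected the new tetrahedral carbon and the lost conjugation of the acetyl group to hold that release in check.

Before any number, what exactly is being counted? Energies are given in electronic energy at ωB97M-V/def2-TZVP//B3LYP-D3(BJ)/def2-SVP in the gas phase and a barrier is counted from the separated molecules, unless something else is named. For this saddle point the calculation gives a 19.9 kcal/mol barrier at ωB97M-V/def2-TZVP//B3LYP-D3(BJ)/def2-SVP in the gas phase, in electronic energy, above the separated molecules. The climb itself: the blind forecast of 23.0 kcal/mol for the barrier in electronic energy above the separated molecules at ωB97M-V/def2-TZVP//B3LYP-D3(BJ)/def2-SVP in the gas phase lies 3.1 kcal/mol over the calculated value.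

What does that figure leave out? Zero-point energy is the vibrational energy that a molecule keeps even in its lowest state. With that term the step has a 21.2 kcal/mol barrier at ωB97M-V/def2-TZVP//B3LYP-D3(BJ)/def2-SVP in the gas phase, in electronic energy with zero-point energy, above the separated molecules. Enthalpy brings a 20.6 kcal/mol barrier at ωB97M-V/def2-TZVP//B3LYP-D3(BJ)/def2-SVP in the gas phase, in enthalpy, above the separated molecules. Free energy is the next question, and the harmonic treatment yields a 35.5 kcal/mol barrier at ωB97M-V/def2-TZVP//B3LYP-D3(BJ)/def2-SVP in the gas phase, in free energy (harmonic, 1 atm), above the separated molecules. How much hangs on the low modes? Their treatment after Grimme yields a 35.4 kcal/mol barrier at ωB97M-V/def2-TZVP//B3LYP-D3(BJ)/def2-SVP in the gas phase, in free energy (low modes after Grimme, 1 atm), above the separated molecules. And the standard state? The two remaining values are a 33.6 kcal/mol barrier at ωB97M-V/def2-TZVP//B3LYP-D3(BJ)/def2-SVP in the gas phase, in free energy (harmonic, 1 M), above the separated molecules and a 33.5 kcal/mol barrier at ωB97M-V/def2-TZVP//B3LYP-D3(BJ)/def2-SVP in the gas phase, in free energy (low modes after Grimme, 1 M), above the separated molecules.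

What do other levels give on the same geometries? One set of structures, the saddle point and the minima on both sides as optimised at B3LYP-D3(BJ)/def2-SVP, gives a barrier in electronic energy above the separated molecules in the gas phase of 15.3 kcal/mol at B3LYP-D3(BJ)/def2-SVP, 23.6 kcal/mol at B3LYP/6-31G(d), 19.1 kcal/mol at B3LYP-D3(BJ)/def2-TZVP, 19.6 kcal/mol at M06-2X/6-311+G(d,p) and 19.9 kcal/mol at ωB97M-V/def2-TZVP. Each comparison starts from the level of the geometry. From B3LYP-D3(BJ)/def2-SVP to B3LYP/6-31G(d)//B3LYP-D3(BJ)/def2-SVP the barrier, counted from the separated molecules, rises by 8.3 kcal/mol; both barriers are in electronic energy in the gas phase. The second concerns the same functional: from B3LYP-D3(BJ)/def2-SVP to B3LYP-D3(BJ)/def2-TZVP//B3LYP-D3(BJ)/def2-SVP the barrier, counted from the separated molecules, rises by 3.8 kcal/mol; both barriers are in electronic energy in the gas phase. The third brings in another functional: from B3LYP-D3(BJ)/def2-SVP to M06-2X/6-311+G(d,p)//B3LYP-D3(BJ)/def2-SVP the barrier, counted from the separated molecules, rises by 4.3 kcal/mol; both barriers are in electronic energy in the gas phase.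

Where does the step lead? The path ends with a reaction energy of -42.6 kcal/mol at ωB97M-V/def2-TZVP//B3LYP-D3(BJ)/def2-SVP in the gas phase, in electronic energy, between the minima at the two ends of the path. The geometry's level has a reaction energy of -38.0 kcal/mol at B3LYP-D3(BJ)/def2-SVP in the gas phase, in electronic energy, between the minima at the two ends of the path. The separate molecules give a reaction energy of -49.9 kcal/mol at ωB97M-V/def2-TZVP//B3LYP-D3(BJ)/def2-SVP in the gas phase, in electronic energy, between the separate, relaxed molecules of the two sides. The blind forecast of -33.0 kcal/mol for the reaction energy in electronic energy between the separate, relaxed molecules of the two sides at ωB97M-V/def2-TZVP//B3LYP-D3(BJ)/def2-SVP in the gas phase lies 16.9 kcal/mol over the calculated value.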